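`C[Si:1](C)(C)[C@@H:2]1[CH:5]=[CH:6][CH:7]=[C:3]1Cl>>C[Si:1](C)(C)[C@H:5]1[CH:2]=[C:3](Cl)[CH:7]=[CH:6]1`

`C[Si:1](C)(C)[C@@H:2]1[CH:5]=[CH:6][CH:7]=[C:3]1F>>C[Si:1](C)(C)[C@H:5]1[CH:2]=[C:3](F)[CH:7]=[CH:6]1`

Each of the two reactions drawn here, read from left to right, is a [1,5]-sigmatropic shift of a silyl group around a cyclopentadiene ring.

The single change between the two structures is the halogen on C3: a chlorine atom in the chloro member, a fluorine atom in the fluoro member. Each reactant is a cyclopentadiene, a five-membered carbon ring that runs C2, C5, C6, C7, C3. C2 is the one saturated ring carbon, and it carries a hydrogen atom and the trimethylsilyl group, bound through Si1. The ring double bonds are C5-C6 and C7-C3. In both reactions the bond Si1-C5 forms and the bond Si1-C2 breaks, so the silyl group passes from C2 to its ring neighbour C5, the neighbour that carries no halogen. In the ring, C2-C3 and C6-C7 each rise to a double bond, and C5-C6 and C7-C3 each drop to a single bond. C3 is bonded directly to C2, the atom that loses silicon, and lies two bonds from C5 through C2; C3 itself forms and breaks no bond to silicon. Each product is again a cyclopentadiene, now saturated at C5, which carries the trimethylsilyl group and a hydrogen atom, with the halogen still on C3.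

Either member's barrier starts from the reactant at its lowest located minimum; the energies in both media rest on the geometries optimised in the gas phase; the numbers compared are electronic energies at B3LYP-D3(BJ)/def2-SVP; two barriers that lie 1.0 kcal/mol or less apart count as too close to call.

In the gas phase one finds a barrier of 15.9 kcal/mol for the chloro member and of 16.8 kcal/mol for the fluoro member; the gap, 0.9 kcal/mol, is too close to call.

In a conductor-like polarizable continuum model of acetonitrile, the chloro member has a barrier of 15.1 kcal/mol and the fluoro member one of 16.2 kcal/mol, a gap of 1.1 kcal/mol with the chloro member as the lower.

Going from the gas phase to the conductor-like model of acetonitrile, the barrier of the chloro member moves by -0.8 kcal/mol, that of the fluoro member by -0.6 kcal/mol; the gap between the two, counted as the fluoro member's barrier less the chloro member's, changes from +0.9 kcal/mol to +1.1 kcal/mol, by 0.2 kcal/mol.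

Across 132 counted pairs of 107 reactions in this class, a gap moves by 0.2 kcal/mol in the median where a barrier moves by 0.1 kcal/mol (sizes alone), and by 0.5 kcal/mol or less in eight pairs of ten; of the 98 pairs whose gap is called in the gas phase, the order is kept in the conductor-like model of acetonitrile by 95, turned round by none and too close to call for 3; this pair is among those counted.

When a further pair of the class is taken up, carry the gap over from the gas phase to the conductor-like model of acetonitrile unchanged and allow 0.5 kcal/mol, which covers eight cases of ten; a single barrier moves no further here than a gap: 0.1 kcal/mol in the median against 0.2 kcal/mol; these numbers are on the change of medium alone, not on how true the continuum model is.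

Here the gap moves by 0.2 kcal/mol and so lies within the 0.5 kcal/mol that eight of ten keep; the order of the two is too close to call in the gas phase and called in the conductor-like model of acetonitrile, with the chloro member the lower.

How often such an estimate holds was counted on some computed cases of the class; for further cases it may hold less often.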